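`COC(=O)C[C:9]#[N+:1][S-:3].CO[CH:2]=[CH2:6]>>COC(=O)C[C:9]1=[N:1][S:3][CH2:6][C@@H:2]1OC`

`COC(=O)C[C:9]#[N+:1][S-:3].C1CC1[CH:2]=[CH2:6]>>COC(=O)C[C:9]1=[N:1][S:3][CH2:6][C@@H:2]1C1CC1`

As drawn, from left to right, either reaction is a 1,3-dipolar cycloaddition of a nitrile sulfide to an alkene.

The methoxy member and the cyclopropyl member share the same nitrile sulfide, a chain of three atoms, C9, N1 and S3, with a triple bond between C9 and N1. The formal positive charge stands on N1 and the formal negative charge on S3. C9 also carries a methylene group that bears a methyl ester. The partner in each reaction is a monosubstituted alkene, with C2 as its substituted carbon and C6 as its methylene end. The bond changes are the same in both reactions. Two bonds form, C9-C2 and S3-C6. C2-C6 drops to a single bond, and C9-N1 drops to a double bond. As drawn, no bond breaks outright. The one group that is changed stands directly on C2, a reacting atom: in the methoxy member, C2 carries a methoxy group through its oxygen, and in the cyclopropyl member it carries a cyclopropyl ring through a ring carbon. Each product is a five-membered ring that holds one nitrogen and one sulfur. This ring runs through C9, N1, S3, C6 and C2, with the ester side chain on C9 and the changed group on C2, a stereocentre.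

Each structure is the one optimised in the gas phase, and the solvent model is laid on it by a single point; for either member a barrier is the height above the separated molecules; the kind of energy and the level stay the same throughout: electronic energy, at B3LYP-D3(BJ)/def2-SVP; two barriers that lie 1.0 kcal/mol or less apart count as too close to call.

For the methoxy member the barrier in the gas phase is 5.0 kcal/mol, for the cyclopropyl member it is 4.0 kcal/mol: 1.0 kcal/mol apart, and so too close to call.

In a conductor-like polarizable continuum model of acetonitrile one finds a barrier of 9.8 kcal/mol for the methoxy member and of 7.2 kcal/mol for the cyclopropyl member, a gap of 2.6 kcal/mol with the cyclopropyl member as the lower.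

Going from the gas phase to the conductor-like model of acetonitrile, the barrier of the methoxy member moves by +4.8 kcal/mol, that of the cyclopropyl member by +3.2 kcal/mol; the gap, the cyclopropyl member's barrier less the methoxy member's, goes from -1.0 kcal/mol to -2.6 kcal/mol: a move of 1.6 kcal/mol.

For the 522 pairs counted in this class, which 364 reactions make up, the median size of a barrier's move is 2.9 kcal/mol, that of a gap's move 0.6 kcal/mol; 1.2 kcal/mol or less holds for eight of ten gaps; the order that is called in the gas phase, in 284 pairs, stands in the conductor-like model of acetonitrile in 235, is turned round in 1 and is too close to call in 48; the count holds this pair too.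

With a further pair of the class in view, carry the gap over from the gas phase to the conductor-like model of acetonitrile unchanged and allow 1.2 kcal/mol, which covers eight cases of ten; a barrier by itself moves by 2.9 kcal/mol in the median, at least twice as far as a gap (0.6 kcal/mol); what is counted is how the change of medium carries through a pair, not the error of the continuum model.

Worked on this pair: a move of 1.6 kcal/mol, beyond the 1.2 kcal/mol that eight of ten keep; too close to call in the gas phase, the pair's order is called in the conductor-like model of acetonitrile: the cyclopropyl member has the lower barrier.

How often such an estimate holds was counted on some computed cases of the class; for further cases it may hold less often.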